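`CC(C)/[CH:9]=[S+:7]/[O-:1].CC(=O)[C:3]#[CH:4]`

I start with the ring in which the bonds change. At the transition state the reacting atoms form a ring of five atoms: C9, S7, O1, C3 and C4. Now the step itself, as drawn: `CC(C)/[CH:9]=[S+:7]/[O-:1].CC(=O)[C:3]#[CH:4]>>CC(=O)[C:3]1=[CH:4][C@H:9](C(C)C)[S:7][O:1]1`. The step drawn here, read from left to right, is a 1,3-dipolar cycloaddition of a sulfine (a thiocarbonyl oxide) to an alkyne.

I take the partners one at a time. The sulfine is `CC(C)/[CH:9]=[S+:7]/[O-:1]`. C9 carries the isopropyl group and one hydrogen, and it is double-bonded to S7. S7 is drawn with a positive charge and O1 with a negative one. The alkyne is `CC(=O)[C:3]#[CH:4]`. C3 carries the acetyl group, C4 carries a hydrogen, and the two are joined by a triple bond. That settles who is who.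

Now the other side of the arrow: `CC(=O)[C:3]1=[CH:4][C@H:9](C(C)C)[S:7][O:1]1`. I walk round the ring. C3 is bonded to O1, O1 to S7, S7 to C9, C9 to C4, and C4 back to C3. The acetyl group stays on C3. The isopropyl group stays on C9. So the carbon end of the sulfine has met the alkyne carbon with the hydrogen, and the oxygen end has met the alkyne carbon with the acetyl group.

From this I can list the changes. Two bonds are new. C9-C4 forms, and O1-C3 forms. C9-S7 drops to a single bond. C4-C3 drops to a double bond. S7-O1 is drawn single on both sides.

Three things are open. How high is the climb? Where on the path does the transition state lie? Do the two new bonds change together, or one after the other?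

Before any number I fix my terms: energies are given in electronic energy at B3LYP-D3(BJ)/def2-SVP in the gas phase, unless something else is named, and a barrier is counted from the complex of the two partners. For the bonds, by bond order is meant the Wiberg bond order in the IAO basis, by charge the IAO charge.

I go straight to the saddle point. There I want the energy and the two new contacts. 34% into the stretch of the path in which the bonds change, the electronic energy at B3LYP-D3(BJ)/def2-SVP in the gas phase stands at 14.9 kcal/mol above the complex of the two partners; C9-C4 is 2.07 Å long (bond order 0.42), O1-C3 is 2.40 Å long (0.20). So where does the transition state lie? The transition state lies at 34% of the stretch of the path in which the bonds change. Judged by how far the bond changes have come, the transition state is early. Which of the two new bonds has come further there? At the transition state, O1-C3 is less advanced than C9-C4.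

Now the height of the climb. I write it down and commit to it: the calculation gives a 14.9 kcal/mol barrier in electronic energy above the complex of the two partners at B3LYP-D3(BJ)/def2-SVP in the gas phase. Beside it stands a 22.8 kcal/mol barrier in electronic energy above the complex of the two partners at ωB97M-V/def2-TZVP//B3LYP-D3(BJ)/def2-SVP in the gas phase.

Next, the sequence. I follow the two new bonds past the saddle point. Where does each reach the midpoint of its change? C9-C4 reaches half of its change at 38% of the stretch of the path in which the bonds change, and O1-C3 reaches half of its change at 64% of that stretch. As for the sequence, along the path C9-C4 changes before O1-C3. Does the path break into parts? The path runs in one stage.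

One more look at the ring, near the close of the stretch. I want the same two contacts and the energy once more. 97% into the stretch of the path in which the bonds change, the electronic energy at B3LYP-D3(BJ)/def2-SVP in the gas phase stands at 36.9 kcal/mol below the complex of the two partners; C9-C4 is 1.55 Å long (bond order 0.99), O1-C3 is 1.46 Å long (0.96). At 97% of that stretch the path is not yet at its end: the energy there lies 25.1 kcal/mol above the minimum at the product end of the path. For the whole step the calculation finds a -62.0 kcal/mol reaction energy in electronic energy between the minima at the two ends of the path at B3LYP-D3(BJ)/def2-SVP in the gas phase. Oxidised sulfur needs a larger basis than def2-SVP. B3LYP-D3(BJ)/def2-SVP puts this step's reaction energy too low: on the same geometries ωB97M-V/def2-TZVP gives -51.7 kcal/mol.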